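`[n:5]1cc(C2CN(c3ncc(C)s3)CCC=2C)nc[c:4]1[NH:3][C:7]([c:2]1c(F)cccc1F)=[O:6]`

Rings first, then your question about how this amide turns over. A pyrazine sits in the middle of the chain. On one side, a pyrazine carbon joins an alkene carbon of a tetrahydropyridine ring, whose other alkene carbon carries a methyl group. The ring nitrogen of that tetrahydropyridine bears a methylthiazole through the thiazole carbon between sulfur and nitrogen. On the other side, C4 of the pyrazine, beside N5, holds the amide nitrogen N3, and the amide carbon C7 leads through C2 to a phenyl ring with fluorine on both carbons beside C2. Here is the whole molecule: `[n:5]1cc(C2CN(c3ncc(C)s3)CCC=2C)nc[c:4]1[NH:3][C:7]([c:2]1c(F)cccc1F)=[O:6]`.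

Look at C7-N3. What happens here is a turn about the bond from carbon to nitrogen in an N-aryl amide. Across that bond, C7 holds O6 and the fluorinated ring, and N3 holds H3 and the pyrazine. The geometries and energies were taken from a neural network potential named OrbMol v2. The drawing gives the bonds and leaves the shape open, and that is where the questions start.

Where do the groups on N3 sit relative to O6? C4 and H3 trade places: C4 is on the side of O6 in the first minimum, H3 in the second minimum. The dihedral angle O6-C7-N3-H3 is about -175° in the first minimum, 77° at the saddle point and about 10° in the second minimum. The torsion O6-C7-N3-C4 is about -5° in the first minimum, -63° in the transition state and about -175° in the second minimum. By what route do they pass each other? At the transition state both groups on N3 lean toward O6, one on each face of the carbonyl plane.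

Does the bond itself respond, and does N3 keep its bonds in one plane? C7-N3 moves from 1.37 Å through 1.45 Å at the saddle point to 1.38 Å. The sum of the three bond angles at N3 is 360° in the first minimum, about 345° in the transition structure and 360° in the second minimum.

Do the rings at either end sit still? The group joined through C4-N3 turns as well: the twist about C4-N3 (zero when flat) is about 5° in the first minimum, about 30° at the saddle point and about 25° in the second minimum. A turn about C7-C2 comes with the motion, and C7-C2 reads 1.49 Å in the transition structure, against 1.51 Å in the first minimum and 1.50 Å in the second minimum. The potential imitates ωB97M-V in def2-TZVPD.

What does the trip cost? The zero is the first minimum, with gas-phase electronic energy. The molecule makes a climb of 16.8 kcal/mol to the saddle point. The barrier rests on a single initial conformer. The end lies 3.4 kcal/mol above the start, and it sits behind a return barrier of 13.4 kcal/mol. Only one of the two ways over the top was followed.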